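`C[Si](C)(C)[C@@:7]1(C)[CH2:4][CH:5]=[N:9]1`

Look at C7: it carries a methyl group and a trimethylsilyl group, and its neighbours in the ring are a methylene carbon, C4, and a nitrogen, N9. C5 carries one hydrogen and is drawn with a double bond to N9. Here is the whole reaction: `C[Si](C)(C)[C@@:7]1(C)[CH2:4][CH:5]=[N:9]1>>C[Si](C)(C)/[C:7](C)=[N:9]\[CH:5]=[CH2:4]`. The reactant holds a four-membered ring, and the product is an open chain. What must change? C4-C7 breaks. C4-C5 rises to a double bond, N9-C7 rises to a double bond, and C5-N9 drops to a single bond. The step drawn here, read from left to right, is a four-electron ring opening of a 1-azetine.

Where do the structures come from? The saddle point and the minima on both sides were optimised at B3LYP-D3(BJ)/def2-SVP, and every other level you will meet here is a single point on those geometries. That leaves you with three questions. How high is the barrier at the level of the geometry? What does each of the other levels give for it? And how far does each of those numbers lie from the first?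

The level is B3LYP-D3(BJ)/def2-SVP in the gas phase, the energies are given in electronic energy and a barrier is counted from the reactant at its lowest located minimum, unless something else is named. At the geometry's own level, you have a barrier that comes to 27.5 kcal/mol above the reactant at its lowest located minimum, in electronic energy at B3LYP-D3(BJ)/def2-SVP in the gas phase. Now keep the structures and change the level. The first single point brings a barrier that comes to 28.4 kcal/mol above the reactant at its lowest located minimum, in electronic energy at B3LYP/6-31G(d)//B3LYP-D3(BJ)/def2-SVP in the gas phase. The next one yields a barrier that comes to 30.7 kcal/mol above the reactant at its lowest located minimum, in electronic energy at M06-2X/6-311+G(d,p)//B3LYP-D3(BJ)/def2-SVP in the gas phase. Two single points remain, and they share a name and differ in basis set. One of them comes out at a barrier that comes to 33.0 kcal/mol above the reactant at its lowest located minimum, in electronic energy at ωB97X-D/def2-SVP//B3LYP-D3(BJ)/def2-SVP in the gas phase. The other gives you a barrier that comes to 31.4 kcal/mol above the reactant at its lowest located minimum, in electronic energy at ωB97X-D/def2-TZVP//B3LYP-D3(BJ)/def2-SVP in the gas phase.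

Now the reaction energies, going from `C[C@]1([Si](C)(C)C)CC=N1` to `C=C/N=C(/C)[Si](C)(C)C`. The geometry's own level has a reaction energy that comes to -6.6 kcal/mol between the reactant and the product, each at its lowest located minimum, in electronic energy at B3LYP-D3(BJ)/def2-SVP in the gas phase. In the same order, you then meet a reaction energy that comes to -6.1 kcal/mol between the reactant and the product, each at its lowest located minimum, in electronic energy at B3LYP/6-31G(d)//B3LYP-D3(BJ)/def2-SVP in the gas phase. Next stands a reaction energy that comes to -2.7 kcal/mol between the reactant and the product, each at its lowest located minimum, in electronic energy at M06-2X/6-311+G(d,p)//B3LYP-D3(BJ)/def2-SVP in the gas phase. The pair that shares a name brings a reaction energy that comes to -1.1 kcal/mol between the reactant and the product, each at its lowest located minimum, in electronic energy at ωB97X-D/def2-SVP//B3LYP-D3(BJ)/def2-SVP in the gas phase. Its partner brings a reaction energy that comes to -2.7 kcal/mol between the reactant and the product, each at its lowest located minimum, in electronic energy at ωB97X-D/def2-TZVP//B3LYP-D3(BJ)/def2-SVP in the gas phase.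

Back to the barrier, then: how far does each level lie from the geometry's own? Take the levels in the order you have just used. For the first one, in electronic energy in the gas phase, the change from B3LYP-D3(BJ)/def2-SVP to B3LYP/6-31G(d)//B3LYP-D3(BJ)/def2-SVP moves the barrier, counted from the reactant at its lowest located minimum, by 0.9 kcal/mol: the two values count as about the same. Go on to the second, and in electronic energy in the gas phase, the change from B3LYP-D3(BJ)/def2-SVP to M06-2X/6-311+G(d,p)//B3LYP-D3(BJ)/def2-SVP raises the barrier, counted from the reactant at its lowest located minimum, by 3.2 kcal/mol. What about the pair? With its first member, in electronic energy in the gas phase, the change from B3LYP-D3(BJ)/def2-SVP to ωB97X-D/def2-SVP//B3LYP-D3(BJ)/def2-SVP raises the barrier, counted from the reactant at its lowest located minimum, by 5.5 kcal/mol. With its second member, in electronic energy in the gas phase, the change from B3LYP-D3(BJ)/def2-SVP to ωB97X-D/def2-TZVP//B3LYP-D3(BJ)/def2-SVP raises the barrier, counted from the reactant at its lowest located minimum, by 3.9 kcal/mol.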